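As drawn, the diene `CO/[CH:6]=[CH:2]/[CH:9]=[CH2:5]` carries a methoxy group on C6, one of its two terminal carbons, while the other terminus, C5, is an unsubstituted methylene end. In the partner `O=C1OC(=O)[CH:4]=[CH:3]1`, C3 and C4 are the two alkene carbons of a five-membered anhydride ring, and each of them is bonded to one carbonyl carbon. On the way to `CO[C@@H:6]1[CH:2]=[CH:9][CH2:5][C@H:3]2C(=O)OC(=O)[C@@H:4]12`, C5-C3 forms and C6-C4 forms. C5-C9, C2-C6 and C3-C4 each drop to a single bond, and C9-C2 rises to a double bond. At the saddle point the reacting atoms form a ring of six, and the path treated is the exo one.

The forecaster reasoned that the methoxy group should push up the filled frontier orbital of the diene. It reasoned that the two carbonyl groups should pull down the empty frontier orbital of the partner. From this pairing the forecaster expected a strong orbital interaction, and it expected a barrier near the bottom of the range for neutral cycloadditions of this type. For the reaction energy the forecaster argued that exchanging two pi bonds for two sigma bonds should release much energy. The forecaster thought that ring formation would take nothing noteworthy away from that release.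

A convention has to be fixed at this point: what follows is electronic energy at ωB97M-V/def2-TZVP on geometries from B3LYP-D3(BJ)/def2-SVP in the gas phase wherever nothing else is named, with each barrier counted from the separated molecules. For the exo saddle point the calculation gives a barrier of 13.3 kcal/mol in electronic energy above the separated molecules at ωB97M-V/def2-TZVP//B3LYP-D3(BJ)/def2-SVP in the gas phase. On the height of this saddle point, the blind forecast of 13.0 kcal/mol for the barrier in electronic energy above the separated molecules at ωB97M-V/def2-TZVP//B3LYP-D3(BJ)/def2-SVP in the gas phase lies 0.3 kcal/mol under the calculated value and counts as a hit. The product side comes out with a -41.5 kcal/mol reaction energy in electronic energy between the separate, relaxed molecules of the two sides at ωB97M-V/def2-TZVP//B3LYP-D3(BJ)/def2-SVP in the gas phase. The blind forecast of -36.0 kcal/mol for the reaction energy in electronic energy between the separate, relaxed molecules of the two sides at ωB97M-V/def2-TZVP//B3LYP-D3(BJ)/def2-SVP in the gas phase lies 5.5 kcal/mol over the calculated value.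

The same saddle point can be quoted in other kinds of energy. With vibrations included at their lowest level, going from electronic energy to electronic energy with zero-point energy at B3LYP-D3(BJ)/def2-SVP in the gas phase raises the barrier, counted from the separated molecules, by 1.4 kcal/mol. One step further, going from electronic energy to enthalpy at B3LYP-D3(BJ)/def2-SVP in the gas phase moves the barrier, counted from the separated molecules, by 0.8 kcal/mol, which counts as about the same. The free energy of activation is the difference in free energy between the saddle point and the chosen starting point, thermal and entropic terms included, for a stated standard state. In its plainest form the computed value is a barrier of 27.3 kcal/mol in free energy (harmonic, 1 atm) above the separated molecules at ωB97M-V/def2-TZVP//B3LYP-D3(BJ)/def2-SVP in the gas phase. Changing the treatment of the low modes yields a barrier of 27.9 kcal/mol in free energy (low modes after Grimme, 1 atm) above the separated molecules at ωB97M-V/def2-TZVP//B3LYP-D3(BJ)/def2-SVP in the gas phase.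

The level of theory is the second variable, applied to unchanged geometries: keeping the structures of the saddle point and of the minima on both sides as B3LYP-D3(BJ)/def2-SVP gave them, the barrier in electronic energy above the separated molecules in the gas phase is 4.9 kcal/mol at B3LYP-D3(BJ)/def2-SVP, 9.2 kcal/mol at B3LYP-D3(BJ)/def2-TZVP, 12.8 kcal/mol at M06-2X/def2-TZVP, 13.5 kcal/mol at ωB97X-D/def2-TZVP and 13.3 kcal/mol at ωB97M-V/def2-TZVP. Against the geometry's own level, going from B3LYP-D3(BJ)/def2-SVP to B3LYP-D3(BJ)/def2-TZVP//B3LYP-D3(BJ)/def2-SVP, in electronic energy in the gas phase, raises the barrier, counted from the separated molecules, by 4.3 kcal/mol. For the next functional, going from B3LYP-D3(BJ)/def2-SVP to M06-2X/def2-TZVP//B3LYP-D3(BJ)/def2-SVP, in electronic energy in the gas phase, raises the barrier, counted from the separated molecules, by 7.9 kcal/mol, and going from B3LYP-D3(BJ)/def2-SVP to ωB97X-D/def2-TZVP//B3LYP-D3(BJ)/def2-SVP, in electronic energy in the gas phase, raises the barrier, counted from the separated molecules, by 8.7 kcal/mol.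

Returning to the kind of energy with the other standard state, the optimised structures lead to a barrier of 26.0 kcal/mol in free energy (low modes after Grimme, 1 M) above the separated molecules at ωB97M-V/def2-TZVP//B3LYP-D3(BJ)/def2-SVP in the gas phase.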